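Start where the forecaster started. It could see the two structures, the bonds that change, the level and the medium; it could see no number from the calculation. You get the same view: `C1C[N+:5]([O-:3])=[CH:1]C1.CC(C)[C:9]#[C:6]C>>CC(C)[C:9]1=[C:6](C)[O:3][N:5]2CCC[C@H:1]21`.

The step drawn here, read from left to right, is a 1,3-dipolar cycloaddition of a nitrone to an alkyne.

Partner A is `[O-:3][N+:5]1=[CH:1]CCC1`, which bears C1, O3 and N5, and partner B is `C[C:6]#[C:9]C(C)C`, which bears C6 and C9.

What can you read off the drawing? Partner A is a five-membered ring. In it C1 carries one hydrogen and a double bond to N5, and N5 carries the positive charge beside O3 with the negative one. In partner B the triple bond joins C9, which bears the isopropyl group, to C6, which bears the methyl group. Two bonds form, C1-C9 and O3-C6. C1-N5 drops to a single bond, and C9-C6 stands as a double bond in the product.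

How high should the barrier be? The forecaster reasoned that an unactivated internal alkyne would have to bend to reach the cycloaddition geometry. It also reasoned that bringing two partners together would cost entropy. The forecaster concluded that both costs should weigh on the barrier in free energy.

And the two new bonds? The forecaster mistook the nitrone carbon for the more nucleophilic end, which in a nitrone is the oxygen. It also thought that carbon-carbon bonding would be stronger at long range. It expected C1-C9 to be shorter than O3-C6, even with the isopropyl group pushing C1-C9 slightly longer.

What about the look of the transition state? The forecaster reasoned that the distortion building in the alkyne and the energy released should give a central position.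

Now turn to the calculation, and take the energy first. One convention covers what comes next: unless something else is named, an energy here is a free energy (harmonic, 1 atm) at ωB97M-V/def2-TZVP on geometries from B3LYP-D3(BJ)/def2-SVP in the gas phase and a barrier is counted from the separated molecules. For this step the calculation gives a 29.5 kcal/mol barrier at ωB97M-V/def2-TZVP//B3LYP-D3(BJ)/def2-SVP in the gas phase, in free energy (harmonic, 1 atm), above the separated molecules.

The blind forecast of 29.0 kcal/mol for the barrier in free energy (harmonic, 1 atm) above the separated molecules at ωB97M-V/def2-TZVP//B3LYP-D3(BJ)/def2-SVP in the gas phase came out 0.5 kcal/mol too low, which counts as a hit.

The step as a whole comes with a reaction energy of -29.9 kcal/mol at ωB97M-V/def2-TZVP//B3LYP-D3(BJ)/def2-SVP in the gas phase, in free energy (harmonic, 1 atm), between the separate, relaxed molecules of the two sides.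

Which pair of frontier orbitals lies closer in energy? The gap from the HOMO of partner A to the LUMO of partner B at B3LYP-D3(BJ)/def2-SVP, 7.0 eV, is larger than the gap from the HOMO of partner B to the LUMO of partner A at B3LYP-D3(BJ)/def2-SVP, 6.3 eV.

Next, go to the saddle point itself and measure the new bonds. The optimised structure has a C1-C9 distance of 2.19 Å at the transition state.

The forecast of 2.20 Å for C1-C9 came out 0.01 Å too long, which counts as a hit.

At the oxygen end you find an O3-C6 distance of 2.12 Å.

The forecast of 2.32 Å for O3-C6 came out 0.20 Å too long.

For comparison you have a C1-C9 distance of 1.51 Å at the product end of the path and an O3-C6 distance of 1.36 Å.

For the next question you need a yardstick: bond orders are Wiberg bond orders in the IAO basis and charges are IAO charges, at B3LYP-D3(BJ)/def2-SVP. How far have the bonds come at the saddle point? The bond order of C1-C9 at the transition state, 0.34, and that of O3-C6, 0.30, are about the same. C1-C9 stands at 34% of its change in bond order at the transition state, and O3-C6 stands at 29% of its change in bond order. On average the two forming bonds stand at 32% of their change in bond order. For the pair, the calculation reports a synchronicity of 0.91 at the transition state.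

What of the bonds that were there from the start? Here you meet a C1-N5 bond order of 1.35 at the transition state, a C9-C6 bond order of 2.42 and an O3-N5 bond order of 1.23.

Along the path the bonds change in one stage.

So where on that path does the saddle point lie? The blind forecast that the transition state would be central does not hold: this is an early transition state.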